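What could the forecaster see? It had the two reactants, `CC(C)[CH:2]=[N+:7]=[C-:6]C` and `[CH4:3]`, the product `CC(C)[CH2:2][N:7]=[C:6](C)[CH3:3]`, and the bonds that change. It saw no energy, no distance and no bond order.

What do the drawn structures say? In the reactant, C2 and C6 both sit on the formally cationic N7, and C6 carries the formal negative charge. C2 bears an isopropyl group and C6 bears a methyl group. Between reactants and product, C3-H3 breaks, C3-C6 forms and C2-H3 forms. The reacting atoms C2, N7, C6, C3 and H3 make up a ring of five atoms at the transition state.

How high did the forecaster think the barrier would be? The forecaster reasoned that methane brings neither a weakened bond nor any group that helps the reaction. It reasoned that the bond from carbon to hydrogen would have to stretch before C6 could begin to bind C3. The forecaster thought that the two alkyl groups on the ylide would add something to the barrier. The barrier was expected to be demanding, though it should stay under the cost of simply pulling methane apart.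

Where did it put the transition state? The forecaster judged the ylide to be high in energy and the product to be an ordinary imine, and it reasoned that this should keep the transition state from being late. The forecaster argued that the inertness of methane would demand bond breaking before the new bonds could repay it. It concluded that the transition state would be central, with C3-H3 stretched and C2-H3 long.

What does the saddle point look like? The calculation gives 2.51 Å for C3-C6 and 1.36 Å for C2-H3 and 1.43 Å for C3-H3 at the transition state. On the two bonds to H3: C2-H3 at the transition state, 1.36 Å, is shorter than C3-H3, 1.43 Å.

How far have the bonds changed? For what comes next, bond orders are Wiberg bond orders in the IAO basis and charges are IAO charges, at B3LYP-D3(BJ)/def2-SVP on the data set's geometries. On the share of each bond: C2-H3 has made 51% of its change in bond order at the transition state, and C3-H3 has made 51% of its change in bond order. For the carbon-carbon bond, C3-C6 has made 32% of its change in bond order. Over the set, the three forming and breaking bonds have made 45% of their change in bond order on average.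

What are the energies? By convention, barriers are counted from the separate reactants, each as the data set optimised it on its own; unless something else is named they are given in electronic energy, in the gas phase, at B3LYP-D3/TZVP. Bond orders and charges are ours, at B3LYP-D3(BJ)/def2-SVP on the geometries of the RGD1 data set; the energies are that set's own, at B3LYP-D3/TZVP; the set assigned the saddle point to this reaction with a trained classifier, and it reports no path followed from it at a DFT level. The calculation gives a barrier of 40.8 kcal/mol in electronic energy at B3LYP-D3/TZVP in the gas phase (above the separate reactants, each as the data set optimised it on its own). For the whole step it gives a reaction energy of -42.9 kcal/mol in electronic energy at B3LYP-D3/TZVP in the gas phase (between the molecules of the two sides, each as the data set optimised it on its own). The way back has an 83.7 kcal/mol reverse barrier in electronic energy at B3LYP-D3/TZVP in the gas phase (above the product as the data set optimised it on its own).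

What became of each item? On the barrier: the blind forecast of 29.0 kcal/mol for the barrier in electronic energy at B3LYP-D3/TZVP in the gas phase (above the separate reactants, each as the data set optimised it on its own) came out 11.8 kcal/mol too low. On the look of the transition state: the blind forecast that the transition state would be central holds: the saddle point is central. On the forming bond to hydrogen: the blind forecast of 1.48 Å for C2-H3 at the transition state came out 0.12 Å too long, which counts as a hit. On the breaking bond of methane: the forecast of 1.32 Å for C3-H3 came out 0.11 Å too short, which counts as a hit.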